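Which bonds have to be made and broken in the step `[H]/N=[C:9]1\[C-:7](O)[C:5](C)(C)[N@H+:4]1O>>[H]/N=[C:9](\[C:7](O)=[C:5](C)C)[NH:4]O`, and what barrier does this step have? A carbon-nitrogen bond breaks and a carbon-carbon single bond becomes a double bond: this step and the other members of its class, steps that start from one molecule, taken from a public data set and computed anew, share this pattern of bonds. Membership goes by the changing bonds and by which of them share an atom, not by what else the molecule bears; the largest member has 10 non-hydrogen atoms. The bond to be broken is N4-C5, and C7-C5 rises to a double bond. The reactant is a four-membered ring made of N4, C5, C7 and C9. N4 carries the formal positive charge, one hydrogen and a hydroxyl group, and its ring neighbours are C5 and C9. C5 is a quaternary ring carbon with two methyl groups on it. C7 carries the formal negative charge and a hydroxyl group, and it is bonded to both C5 and C9. C9 bears an imine group outside the ring, a double bond to a nitrogen that carries one hydrogen. The two charged atoms, N4 and C7, share no bond. Breaking N4-C5 opens the ring, so the product is an open chain with no formal charge on any atom. New in it is the double bond between C7, which bears the hydroxyl group, and C5, which bears the two methyl groups, while N4 now bears its hydrogen and hydroxyl group with C9 as its one carbon neighbour. Counted from the minimum at the reactant end of the path: electronic energies, gas phase, geometries from B3LYP-D3(BJ)/def2-SVP throughout. Between M06-2X/def2-TZVP and ωB97M-V/def2-TZVP this step's barrier moves by -1.0 kcal/mol: from 18.4 kcal/mol to 17.4 kcal/mol. Its class, 87 steps computed alike, has a median of -0.9 kcal/mol for that change, with eight of ten from -1.5 kcal/mol to -0.3 kcal/mol: this step lies inside that span. The barrier at ωB97M-V/def2-TZVP of a next step computed alike is estimated by its barrier at M06-2X/def2-TZVP with the class's median added, give or take 0.6 kcal/mol: of the steps counted, eight of ten or more bear that out. If nothing is added, this step's barrier at M06-2X/def2-TZVP is 1.0 kcal/mol off the one at ωB97M-V/def2-TZVP; adding the median gives 17.5 kcal/mol and leaves 0.1 kcal/mol: within the allowance. This step is itself among the 87 steps counted.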